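What can be read off the drawings before any number is asked for? The methyl member is `C[C:2](C/[C:9](N)=[CH:4]/N)=[O:8]` and the hydroxy member is `N/[CH:4]=[C:9](\N)C[C:2](O)=[O:8]`. In both, C2 is a carbonyl carbon double-bonded to O8, and a methylene group joins it to C9. C9 carries an amino group and is double-bonded to C4, which carries a second amino group and a hydrogen. The products are `C[C@:2]12C[C@@:9]1(N)[C@H:4](N)[O:8]2` and `N[CH:4]1[O:8][C:2]2(O)C[C:9]21N`. Between reactant and product two bonds form, C2-C9 and C4-O8. The double bonds drawn in the reactant for C9-C4 and for C2-O8 are each drawn single in the product. The product holds a three-membered carbon ring and a four-membered ring with one oxygen, sharing one edge. The one group that varies sits directly on C2, an atom that gains a bond.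

What would one make of that change without a calculation? The forecaster reasoned that the hydroxy group donates a lone pair into the carbonyl group and should leave C2 a poorer electrophile. It thought that the methyl group would be only a weak donor, so the bond from C9 should form more easily at the ketone carbon. The forecaster also pictured a contact between the acid's hydroxy group and a nearby amino group that would stabilise the reactant and would have to be given up. It expected the cost of closing the small rings to be common to both members and to cancel. The methyl member was expected to have the lower barrier, by a small gap.

Before any energy, its convention has to be known: what follows is electronic energy at B3LYP-D3/TZVP in the gas phase wherever nothing else is named, with each barrier counted from the reactant as the data set optimised it on its own. The energies are the RGD1 data set's own, at B3LYP-D3/TZVP; the set assigned each saddle point to its reaction with a trained classifier and reports no path followed from any of them at a DFT level; bond orders and charges are ours, at B3LYP-D3(BJ)/def2-SVP on the data set's geometries. On which member stands where, the blind forecast that the methyl member would have the lower barrier holds: the barrier in electronic energy at B3LYP-D3/TZVP in the gas phase (above the reactant as the data set optimised it on its own) for the hydroxy member, 64.8 kcal/mol, is higher than that for the methyl member, 59.3 kcal/mol. As to the size of the gap, the blind forecast of 3.0 kcal/mol for the gap by which the methyl member would lie below the other, both barriers taken in electronic energy at B3LYP-D3/TZVP in the gas phase (above the reactant as the data set optimised it on its own), came out 2.5 kcal/mol too small. Between the two members the calculation finds that the barrier in electronic energy at B3LYP-D3/TZVP in the gas phase (above the reactant as the data set optimised it on its own) of the hydroxy member lies 5.5 kcal/mol above that of the methyl member.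

What does each saddle point look like? A word on the yardstick is needed: the bond orders are of Wiberg's kind, in the IAO basis, at B3LYP-D3(BJ)/def2-SVP on the data set's geometries. The varied group stands on C2. The bond to ask about next is C2-C9. For its share of change, the share of its change in bond order that C2-C9 has made at the transition state of the methyl member, 76%, is smaller than that at the transition state of the hydroxy member, 83%, and for its length, C2-C9 at the transition state of the hydroxy member, 1.57 Å, is shorter than that bond at the transition state of the methyl member, 1.63 Å. Then the other new bond, at the far corner of the ring of four reacting atoms: the share of its change in bond order that C4-O8 has made at the transition state of the methyl member, 26%, is smaller than that at the transition state of the hydroxy member, 36%. Within each member the two bonds can be set side by side: at the transition state of the methyl member, C2-C9 is further along than C4-O8, and at the transition state of the hydroxy member, C4-O8 is less advanced than C2-C9. On position, the transition state is central in both members. For the product side, the computed result is that the reaction energy in electronic energy at B3LYP-D3/TZVP in the gas phase (between the molecules of the two sides, each as the data set optimised it on its own) for the methyl member, 37.5 kcal/mol, is lower than that for the hydroxy member, 55.4 kcal/mol. And the C4-O8 distance at the transition state, how does it go with the barrier?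

In this pair the lower barrier in electronic energy at B3LYP-D3/TZVP in the gas phase goes with the longer C4-O8 distance at the transition state.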